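Start with the drawing of `CC[C@@H]1[C@@H:9]2[CH:8]=[N:5][C@@:6](C)([N:2]=[N:7]2)[C@H]1C=O`. C6 carries a methyl group and is bonded to a ring carbon bearing a formyl group. C9 carries only a hydrogen and is bonded to a ring carbon bearing an ethyl group. C6 and C9 are the two bridgeheads of a bicyclic cage, joined by three two-atom bridges: N5 and C8, N2 and N7, and the pair of carbons with the formyl and ethyl groups.

The product side is drawn as `CC[C@@H]1[CH:9]=[CH:8][N:5]=[C:6](C)[C@H]1C=O` plus `[N:7]#[N:2]`. To get there, C6-N2 breaks and N7-C9 breaks, and the two nitrogens leave as a molecule of nitrogen, with N2-N7 rising to a triple bond. In the part that stays, C6-N5 rises to a double bond, C9-C8 rises to a double bond, and C8-N5 drops to a single bond. What remains is a six-membered ring of C6, N5, C8, C9 and the two carbons bearing the formyl and ethyl groups.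

How high is the barrier to losing nitrogen? How much energy does the step release? And how far do those numbers differ from level to level?

The saddle point and the minima on both sides were optimised at B3LYP-D3(BJ)/def2-SVP. The other two levels are single points on those optimised structures. For the energies that come next, the level is B3LYP-D3(BJ)/def2-SVP in the gas phase and the energies are given in electronic energy, unless something else is named; a barrier is counted from the reactant at its lowest located minimum. On these structures the calculation gives a barrier in electronic energy above the reactant at its lowest located minimum at B3LYP-D3(BJ)/def2-SVP in the gas phase that comes to 7.6 kcal/mol. For the whole step it finds a reaction energy of -31.2 kcal/mol in electronic energy between the separate, relaxed molecules of the two sides at B3LYP-D3(BJ)/def2-SVP in the gas phase.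

Now the basis set. The next level has the functional of the geometry's own level and another basis set. This single point gives a barrier in electronic energy above the reactant at its lowest located minimum at B3LYP-D3(BJ)/6-31G(d)//B3LYP-D3(BJ)/def2-SVP in the gas phase that comes to 7.5 kcal/mol. The whole step comes to a reaction energy of -29.4 kcal/mol in electronic energy between the separate, relaxed molecules of the two sides at B3LYP-D3(BJ)/6-31G(d)//B3LYP-D3(BJ)/def2-SVP in the gas phase. Going from B3LYP-D3(BJ)/def2-SVP to B3LYP-D3(BJ)/6-31G(d)//B3LYP-D3(BJ)/def2-SVP, in electronic energy in the gas phase, moves the barrier, counted from the reactant at its lowest located minimum, by 0.2 kcal/mol, which counts as about the same.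

Then comes a level with another functional and another basis set. For the saddle point this single point gives a barrier in electronic energy above the reactant at its lowest located minimum at ωB97X-D/6-311+G(d,p)//B3LYP-D3(BJ)/def2-SVP in the gas phase that comes to 11.5 kcal/mol. The whole step comes to a reaction energy of -32.9 kcal/mol in electronic energy between the separate, relaxed molecules of the two sides at ωB97X-D/6-311+G(d,p)//B3LYP-D3(BJ)/def2-SVP in the gas phase. Going from B3LYP-D3(BJ)/def2-SVP to ωB97X-D/6-311+G(d,p)//B3LYP-D3(BJ)/def2-SVP, in electronic energy in the gas phase, raises the barrier, counted from the reactant at its lowest located minimum, by 3.9 kcal/mol.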